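`C[C:1]#[N+:10][CH-:7]/[C:9](C)=[C:8](/c1ccc(Br)cc1)[CH3:6]`

A student asks: when the group on C8 is swapped across twelve members, what happens to this hydrogen transfer?

How high is the barrier for each group, and which other quantity changes from member to member along with it?

Start from one drawn member, the 4-bromophenyl one: `C[C:1]#[N+:10][CH-:7]/[C:9](C)=[C:8](/c1ccc(Br)cc1)[CH3:6]>>C/[CH:1]=[N:10]/[CH:7]=[C:9](/C)[C:8](c1ccc(Br)cc1)=[CH2:6]`. Read the labels along the chain. C1 is tied to N10 by a triple bond. N10 carries the formal positive charge, and C7, bonded to it, carries the formal negative charge. C7 is bonded to C9, and C9 shares a double bond with C8. C8 also holds the methyl carbon C6, and C6 holds H6.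

All twelve members share one event: H6-C6 breaks and H6-C1 forms, and H6 travels from one end of the chain to the other. In the drawn product, C6-C8 rises to a double bond, C9-C7 rises to a double bond, C8-C9 drops to a single bond and C1-N10 drops to a double bond. Both formal charges are gone, and C1 holds the former H6.

What differs is the group on C8. C8 lies one bond from C6, the carbon that gives up H6, and four bonds from C1, the carbon that takes it up. Sorted by what the drawings show, the twelve fall into a few sets. In the fluoro member `C[C:1]#[N+:10][CH-:7]/[C:9](C)=[C:8](\[CH3:6])F` and the chloro member `C[C:1]#[N+:10][CH-:7]/[C:9](C)=[C:8](\[CH3:6])Cl`, a halogen atom is bonded straight to C8. Seven members carry a six-membered carbon ring: phenyl, 4-bromophenyl, 4-chlorophenyl, 4-cyanophenyl, 3-cyanophenyl, 3,5-difluorophenyl and pentafluorophenyl. The 2-furyl member carries a five-membered ring with one oxygen atom. The isopropyl member has a saturated carbon on C8, and the acetyl member `CC#[N+][CH-]/C(C)=C(\C)C(C)=O` has a carbonyl carbon there.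

Does a change at that spot reach the barrier? Let us go through the members in pairs. Here the level is ωB97M-V/def2-TZVP//B3LYP-D3(BJ)/def2-SVP in the gas phase, energies are told in electronic energy and a barrier is measured from the minimum at the reactant end of the path, save where something else is named.

Take two of the groups with a six-membered ring: the barrier in electronic energy above the minimum at the reactant end of the path at ωB97M-V/def2-TZVP//B3LYP-D3(BJ)/def2-SVP in the gas phase for the 4-bromophenyl member, 12.5 kcal/mol, and that for the 4-cyanophenyl member, 12.5 kcal/mol, are about the same. Next, a ring group stands beside a halogen atom on C8: the barrier in electronic energy above the minimum at the reactant end of the path at ωB97M-V/def2-TZVP//B3LYP-D3(BJ)/def2-SVP in the gas phase for the fluoro member, 14.0 kcal/mol, is higher than that for the 4-chlorophenyl member, 12.6 kcal/mol. The other halogen atom meets the ring with five fluorine atoms: the barrier in electronic energy above the minimum at the reactant end of the path at ωB97M-V/def2-TZVP//B3LYP-D3(BJ)/def2-SVP in the gas phase for the chloro member, 13.4 kcal/mol, and that for the pentafluorophenyl member, 13.1 kcal/mol, are about the same. Two groups with substituents placed meta on the ring come next: the barrier in electronic energy above the minimum at the reactant end of the path at ωB97M-V/def2-TZVP//B3LYP-D3(BJ)/def2-SVP in the gas phase for the 3,5-difluorophenyl member, 12.7 kcal/mol, and that for the 3-cyanophenyl member, 12.5 kcal/mol, are about the same. The plain ring stands beside the ring with oxygen: the barrier in electronic energy above the minimum at the reactant end of the path at ωB97M-V/def2-TZVP//B3LYP-D3(BJ)/def2-SVP in the gas phase for the phenyl member, 12.7 kcal/mol, and that for the 2-furyl member, 12.4 kcal/mol, are about the same. Two open-chain groups remain: the barrier in electronic energy above the minimum at the reactant end of the path at ωB97M-V/def2-TZVP//B3LYP-D3(BJ)/def2-SVP in the gas phase for the isopropyl member, 13.4 kcal/mol, is higher than that for the acetyl member, 12.1 kcal/mol. Computed across all twelve, the barriers span a range of 1.9 kcal/mol between the lowest and the highest value of the barrier in electronic energy above the minimum at the reactant end of the path at ωB97M-V/def2-TZVP//B3LYP-D3(BJ)/def2-SVP in the gas phase in the series.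

Which other quantity changes from member to member? Take the energy released between the two ends of the path as the first candidate. In rising order of the reaction energy in electronic energy between the minima at the two ends of the path at ωB97M-V/def2-TZVP//B3LYP-D3(BJ)/def2-SVP in the gas phase: the 2-furyl member, -27.1 kcal/mol, and the 4-cyanophenyl member, -26.7 kcal/mol, and the isopropyl member, -26.7 kcal/mol, and the 4-bromophenyl member, -26.6 kcal/mol, and the 4-chlorophenyl member, -26.6 kcal/mol, and the 3,5-difluorophenyl member, -26.4 kcal/mol, and the 3-cyanophenyl member, -26.4 kcal/mol, and the phenyl member, -26.4 kcal/mol, about the same; the acetyl member, -24.8 kcal/mol; the chloro member, -23.2 kcal/mol, and the fluoro member, -23.2 kcal/mol, and the pentafluorophenyl member, -22.4 kcal/mol, about the same.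

Now look inside the saddle point. Which of the two bonds to H6 has come further, the one being lost or the one being made? Bond orders are Wiberg bond orders in the IAO basis, at B3LYP-D3(BJ)/def2-SVP. The transition state is central in all twelve members.

Take the fluoro member, with its halogen atom on C8. For the moving hydrogen, the optimised structure has 1.43 Å for H6-C1 and 1.32 Å for H6-C6 at the transition state of the fluoro member. In bond order, H6-C1 stands at 43% of its change in bond order, and H6-C6 stands at 44% of its change in bond order. At the transition state of the fluoro member, H6-C6 and H6-C1 are about equally far along.

Turn to the ring with five fluorine atoms. Its optimised structure has 1.43 Å for H6-C1 and 1.30 Å for H6-C6 at the transition state of the pentafluorophenyl member. Here H6-C1 stands at 41% of its change in bond order, and H6-C6 stands at 43% of its change in bond order.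

Finally comes the carbonyl carbon on C8, in the acetyl member. Its optimised structure has 1.44 Å for H6-C1 and 1.28 Å for H6-C6 at the transition state of the acetyl member. Here H6-C1 stands at 40% of its change in bond order, and H6-C6 stands at 41% of its change in bond order. At the transition state of the acetyl member, H6-C6 and H6-C1 are about equally far along.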